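`[O:9]=[CH2:2].N[C:1](=O)[OH:4]`

Formaldehyde, `[O:9]=[CH2:2]`, has only two hydrogens beside its carbon-oxygen double bond at C2, while the carbonyl carbon C1 of carbamic acid, `N[C:1](=O)[OH:4]`, carries an amino group, a doubly bonded oxygen and the hydroxyl oxygen O4; the product as drawn is `N[C:1](=O)[O:9][CH2:2][OH:4]`. What changes in this step is this: two carbon-oxygen bonds form, a carbon-oxygen bond breaks and a carbon-oxygen double bond becomes a single bond; the class of this step holds steps that start from two molecules, taken from a public data set and computed anew, that share one pattern of such changes with it. For the class it counts which bonds change and which of them share an atom, nothing else in the molecules; no member has more than 10 non-hydrogen atoms. Both reacting carbons lack a carbon neighbour: C1 is surrounded by nitrogen and two oxygens, and C2 by hydrogens and O9. The oxygen O4 starts on C1 and carries its hydrogen. C1-O4 breaks and C2-O4 forms, so the hydroxyl group passes from the carbon of the acid to the carbon of formaldehyde. The oxygen O9 takes the vacated place: C1-O9 forms, and C2-O9 drops to a single bond. At the saddle point the reacting atoms C1, O4, C2 and O9 form a ring of four atoms. The product, hydroxymethyl carbamate, is an ester of carbamic acid in which O9 bridges the two carbons: C1 now bears O9 in place of O4, and C2 bears two oxygens beside its two hydrogens. Gas phase, electronic energies, barriers from the separated molecules; the geometries come from B3LYP-D3(BJ)/def2-SVP. From M06-2X/def2-TZVP to ωB97M-V/def2-TZVP this step's barrier goes from 47.2 kcal/mol to 45.5 kcal/mol: by -1.7 kcal/mol. Of its class 102 steps are computed alike: for them that move has a median of -2.1 kcal/mol, and eight of ten lie between -3.4 kcal/mol and -1.1 kcal/mol: this step lies inside that span. The barrier at M06-2X/def2-TZVP with the class's median added came within 1.3 kcal/mol of the barrier at ωB97M-V/def2-TZVP in eight of ten or more of these steps: allow for as much on a next step of the class. Left as it stands, this step's 47.2 kcal/mol at M06-2X/def2-TZVP lies 1.7 kcal/mol from its barrier at ωB97M-V/def2-TZVP; once the median is added the distance is 0.4 kcal/mol (the sum: 45.1 kcal/mol): within the allowance. This step is one of the 102 steps counted.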